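A: Take `O=Cc1cccc[c:9]1[N+:7]#[C-:8]>>O=Cc1cccc[c:9]1[C:8]#[N:7]`: C9-C8 forms and C9-N7 breaks.

B: Which atoms carry the change, and what stays as it is?

A: C9, the ring carbon, has N7 as its neighbour on the left and C8 on the right. N7 and C8 stay joined to each other on both sides, by a triple bond as drawn. On the left N7 carries a positive formal charge and C8 a negative one; on the right neither atom carries a charge. The ring of six carbons stays, and so does the formyl group on the ring carbon next to C9.

B: So the unit of two atoms stays whole and changes the end by which it is attached to the ring. What class of step is that?

A: The step drawn here, read from left to right, is a rearrangement of an isocyanide to a nitrile.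

B: Where were the structures found?

A: The saddle point and the minima on both sides were optimised at B3LYP-D3(BJ)/def2-SVP. Every other level here is a single point on those geometries.

B: Then two things are open. How high is the barrier at each level, and how far apart do the levels put the number? Give me the ground rules for the energies, then the shifts.

A: The level is B3LYP-D3(BJ)/def2-SVP in the gas phase and the energies are given in electronic energy, unless something else is named; a barrier is counted from the reactant at its lowest located minimum.

B: What happens at the first of the other two levels?

A: Going from B3LYP-D3(BJ)/def2-SVP to PBE0-D3(BJ)/def2-TZVP//B3LYP-D3(BJ)/def2-SVP, in electronic energy in the gas phase, lowers the barrier, counted from the reactant at its lowest located minimum, by 4.4 kcal/mol.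

B: And at the second?

A: Going from B3LYP-D3(BJ)/def2-SVP to ωB97M-V/def2-TZVP//B3LYP-D3(BJ)/def2-SVP, in electronic energy in the gas phase, lowers the barrier, counted from the reactant at its lowest located minimum, by 5.3 kcal/mol.

B: Now the barriers themselves, level by level.

A: With the saddle point and the minima on both sides kept as optimised at B3LYP-D3(BJ)/def2-SVP, the barrier in electronic energy above the reactant at its lowest located minimum in the gas phase comes to 42.3 kcal/mol at B3LYP-D3(BJ)/def2-SVP, 37.9 kcal/mol at PBE0-D3(BJ)/def2-TZVP and 37.0 kcal/mol at ωB97M-V/def2-TZVP.

B: That covers the saddle point. What lies between the two ends of the step, the isocyanide on the left and the nitrile on the right?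

A: The step starts out with a -19.3 kcal/mol reaction energy in electronic energy between the separate, relaxed molecules of the two sides at B3LYP-D3(BJ)/def2-SVP in the gas phase. The first single point brings a -21.3 kcal/mol reaction energy in electronic energy between the separate, relaxed molecules of the two sides at PBE0-D3(BJ)/def2-TZVP//B3LYP-D3(BJ)/def2-SVP in the gas phase. The second brings a -19.8 kcal/mol reaction energy in electronic energy between the separate, relaxed molecules of the two sides at ωB97M-V/def2-TZVP//B3LYP-D3(BJ)/def2-SVP in the gas phase.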